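`CC(C)/[CH:3]=[S+:7]/[O-:4].c1ccc([C:5]#[CH:8])nc1`

The bonds to be made and broken between C3, C8, O4 and C5 are read from the reaction as drawn, `CC(C)/[CH:3]=[S+:7]/[O-:4].c1ccc([C:5]#[CH:8])nc1>>CC(C)[C@H:3]1[S:7][O:4][C:5](c2ccccn2)=[CH:8]1`. The step drawn here, read from left to right, is a 1,3-dipolar cycloaddition of a sulfine (a thiocarbonyl oxide) to an alkyne.

Two bonds form: C3-C8 and O4-C5. No bond breaks outright, and every atom of the two molecules reappears in the product. C3-S7 drops to a single bond, and C8-C5 drops from a triple to a double bond. S7-O4 is drawn as a single bond on both sides of the arrow.

The sulfine `CC(C)/[CH:3]=[S+:7]/[O-:4]` is built on a chain of three atoms: C3, S7 and O4. C3 carries one hydrogen and an isopropyl group and is joined to S7 by a double bond. S7 bears a formal positive charge and no substituent beyond C3 and O4. O4, at the other end of the chain, bears a formal negative charge. The two outer atoms of this chain, C3 and O4, are the atoms that take up the new bonds, while S7 in the middle keeps the same two neighbours.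

The alkyne `[CH:8]#[C:5]c1ccccn1` has a terminal triple bond between C5 and C8. C8 carries one hydrogen. C5 carries a pyridine ring, attached through the ring carbon next to the ring nitrogen. That nitrogen stands on no list of changing bonds, and the pyridine ring is drawn unchanged on both sides. The pairing as drawn joins C3 to the hydrogen-bearing alkyne carbon C8, and O4 to the pyridine-bearing carbon C5.

In the product a ring of five atoms closes through C3, S7, O4, C5 and C8, and the formal charges are gone. C3 is a stereocentre, drawn in one configuration, bearing the isopropyl group, its hydrogen, S7 and C8.

In this class two molecules meet at the saddle point; level, geometries and harmonic frequencies: B3LYP-D3(BJ)/def2-SVP; ideal gases, 298.15 K, 1 atm each; barriers count from the separated molecules. From electronic to Gibbs free energy a barrier adds three changes: zero-point energy, thermal enthalpy, and entropy times minus the temperature. 9.1 kcal/mol in electronic energy, 22.0 kcal/mol in free energy: a correction of +12.9 kcal/mol. Two molecules become one unit at the saddle point, so free motion turns into vibration: the entropy term alone comes to +12.5 kcal/mol. Four in five of 615 counted reactions of the class show a correction from +12.6 kcal/mol to +15.3 kcal/mol, median +13.8 kcal/mol; here it lies inside that range. A margin of 1.5 kcal/mol around the electronic barrier plus 13.8 kcal/mol took in at least four in five of these reactions: keep it for a further reaction. For this reaction the sum is 22.9 kcal/mol, the computed barrier 22.0 kcal/mol: a gap of 0.9 kcal/mol, inside the margin. The def2-SVP basis is too small for the bonds of oxidised sulfur. This step's electronic barrier is better taken from ωB97M-V/def2-TZVP, which on the same geometries gives 20.2 kcal/mol.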